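The starting molecule is `[H]/[N:8]=[C:1](\C)[CH2:6][C:3](C)([OH:4])C(=C)C`. The imine carbon C1 bears a methyl group and the nitrogen N8, which has one hydrogen of its own. The methylene carbon C6 links C1 to C3. On C3 sit a methyl group, an isopropenyl group and the hydroxyl oxygen O4, which carries H4.

Which bonds must change? With labels the reaction is `[H]/[N:8]=[C:1](\C)[CH2:6][C:3](C)(C(=C)C)[OH:4]>>C[C:1]([NH2:8])=[CH2:6].C=C(C)[C:3](C)=[O:4]`. N8-H4 forms. O4-H4 breaks, and C3-C6 breaks as well. C3-O4 rises to a double bond, C1-C6 rises to a double bond, and C1-N8 drops to a single bond. The reacting atoms form a ring of six atoms at the transition state. Two molecules leave it: `C=C(C)N` from the nitrogen side and `C=C(C)C(C)=O` from the oxygen side.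

What would one expect from the structures alone? The forecaster reasoned that the nitrogen lone pair should accept the hydroxyl hydrogen readily, so that the hydrogen would start to move while the carbon skeleton stays intact. It reasoned that the carbon-carbon bond would weaken only once charge builds up on oxygen and at the imine carbon. The oxygen-hydrogen bond was therefore expected to change before the carbon-carbon bond. The forecaster pictured all of this within a single transition state, and it expected no intermediate. The saddle point should be central, in the forecaster's view. For the barrier, the forecaster argued that breaking a strong sigma bond would cost energy, and that the nitrogen acceptor and the conjugation in the new enone would keep the cost down.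

Two conventions come before any number. For the energies, what follows is electronic energy at B3LYP-D3(BJ)/def2-SVP in the gas phase wherever nothing else is named, with each barrier counted from the minimum at the reactant end of the path. For the bonds, bond orders are Wiberg bond orders in the IAO basis.

Where do H4 and the carbon skeleton stand on the reactant side of the path? In the calculation, 24% into the stretch of the path in which the bonds change, the electronic energy at B3LYP-D3(BJ)/def2-SVP in the gas phase stands at 14.1 kcal/mol above the minimum at the reactant end of the path; N8-H4 is 1.47 Å long (bond order 0.25), O4-H4 is 1.02 Å long (0.63), C3-C6 is 1.81 Å long (0.78).

How high is the top? The computed path passes over a 23.6 kcal/mol barrier in electronic energy above the minimum at the reactant end of the path at B3LYP-D3(BJ)/def2-SVP in the gas phase. On the same geometries the second method gives a 28.7 kcal/mol barrier in electronic energy above the minimum at the reactant end of the path at ωB97M-V/def2-TZVP//B3LYP-D3(BJ)/def2-SVP in the gas phase. As to that height, the blind forecast of 33.0 kcal/mol for the barrier in electronic energy above the minimum at the reactant end of the path at B3LYP-D3(BJ)/def2-SVP in the gas phase came out 9.4 kcal/mol too high.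

Where along the stretch is the saddle point? According to the calculation, the transition state lies at 41% of the stretch of the path in which the bonds change. The blind forecast that the transition state would be central does not hold: judged by how far the bond changes have come, the transition state is late.

Do the bonds change one after the other? For the hydrogen, O4-H4 reaches half of its change at 33% of the stretch of the path in which the bonds change, and N8-H4 reaches half of its change at 33% of that stretch. For the carbon skeleton, C3-C6 reaches half of its change at 45% of that stretch. Turning to the sequence: the blind forecast that O4-H4 would change before C3-C6 along the path has these numbers leaning for it: they put O4-H4 ahead, though not by enough on every measure for a firm call.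

Does anything interrupt the path between its two ends? The forecast that the path would run in one stage holds: the path has a single stage.

What remains is the product end, where the thing to look at is the distance between the two fragments and the place of H4. There, 99% into the stretch of the path in which the bonds change, the electronic energy at B3LYP-D3(BJ)/def2-SVP in the gas phase stands at 10.4 kcal/mol above the minimum at the reactant end of the path; N8-H4 is 1.02 Å long (bond order 0.85), O4-H4 is 1.88 Å long (0.05), C3-C6 is 2.54 Å long (0.09).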